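I begin with what the forecaster saw, and nothing else: `[O-]/[N+](=C\c1cc2ccccc2nc1[S@:4]([CH2:3][CH:2]=[CH2:8])=[O:9])c1ccccc1>>n1c2c(cc(/C=[N+](\[O-])c3ccccc3)c1[S:4][O:9][CH2:8][CH:2]=[CH2:3])cccc2`. The forecaster thought at once of the sulfur and the ring carbon it carries. I fix the step before going on. As drawn, the step is a [2,3]-sigmatropic shift of an allyl sulfoxide. I read the drawn change next. C8-O9 forms and C3-S4 breaks. C2-C3 becomes a double bond, and C8-C2 and S4-O9 drop to single bonds.

Now back to the forecaster's reasoning. The forecaster reasoned that the ring carbon beside the ring nitrogen was electron-poor. That carbon should stabilise electron density developing on sulfur. It should also weaken C3-S4 somewhat. The forecaster judged that the nitrone on the neighbouring ring position would play no direct part. The barrier should therefore come in slightly under that of a plain allyl sulfoxide. The forecaster reasoned that bonds to sulfur were long and soft, so C3-S4 should stretch with ease. It expected the forming C8-O9 bond to be long at the saddle point.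

I turn to the calculation and take the bonds one at a time. The sulfur side comes up now. The reactant has C3-S4 at 1.84 Å at the reactant end. The saddle point has a C3-S4 separation of 2.40 Å at the transition state. The forecast of 2.40 Å for C3-S4 turned out right to the printed digit.

Next is the oxygen side. The product has C8-O9 measuring 1.45 Å at the product end of the path. The transition state shows C8-O9 at 2.02 Å in the transition state. The forecast of 2.10 Å for C8-O9 turned out 0.08 Å too long.

I want the bonding as well as the distances. Bond orders are Wiberg values, by GFN2-xTB. The saddle point carries C8-O9 with a bond order of 0.34 at the saddle point and C3-S4 with a bond order of 0.37. Next to them stand S4-O9 with a bond order of 1.64, C2-C3 with a bond order of 1.49 and C8-C2 with a bond order of 1.45.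

I have the geometry. I commit to it and go to the energy. The measure is gas-phase electronic energy, from the minimum on the reactant side. Both energies and geometries are those of a neural network potential, OrbMol v2. I take the overall step before the height. The step carries a -4.5 kcal/mol reaction energy between the path's two minima. The height is what I came for. The computation yields a barrier that comes to 21.5 kcal/mol. The blind guess of 19.0 kcal/mol for the barrier turned out 2.5 kcal/mol too low. A single initial conformer stands behind the barrier. The potential imitates ωB97M-V/def2-TZVPD. A shift fitted to DFT on related steps lowered the energy of the saddle point by three tenths of a kcal/mol. The sign of the gas-phase reaction energy is no guide to solution, where an allylic sulfoxide is as a rule favoured over its sulfenate, though less so with an electron-poor ring on sulfur.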